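Question: how high is the barrier, and what does the transition state look like, when dihydrogen adds across the imine-bearing epoxide in `[H]/[N:8]=[CH:4]/[C:2]1(C)O[CH:1]1C.[H][H]>>C[CH2:1]O/[C:2](C)=[CH:4]/[NH2:8]`?

The forecaster could see the drawn structures, the list of bonds that change, the level of theory and the medium. It could see no energy, no length and no bond order from the calculation. To fix the names, partner A is `[H][H]`, which bears Ha and Hb, and partner B is `[H]/[N:8]=[CH:4]/[C:2]1(C)O[CH:1]1C`, which bears C1, C2, C4 and N8. As drawn, partner B holds a three-membered ring made of C1, C2 and an oxygen atom, and C2 carries the imine carbon C4, which is doubly bonded to N8. In the reaction C1-Hb forms and N8-Ha forms. Ha-Hb breaks and C1-C2 breaks. The product `C[CH2:1]O/[C:2](C)=[CH:4]/[NH2:8]` is an open chain in which the oxygen atom still joins C1 and C2. The reacting atoms form a ring of six atoms at the transition state.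

The forecaster pictured a cyclic transfer of six electrons, drawn from the bond of dihydrogen, the ring bond C1-C2 and the double bond between C4 and N8. It reasoned that dihydrogen should be a poor partner, since its bond was thought to be strong and nonpolar. The forecaster thought that both hydrogen atoms would have to pass through a geometry with neither new bond yet made. Opening of the small ring was expected to give some help. The forecaster also expected the nitrogen lone pair to take up the proton-like end of dihydrogen. Even so, the forecaster expected a high barrier, because the Ha-Hb bond should be partly broken and the ring bond should be largely broken at the saddle point. For C1-C2 it expected a stretch well beyond a normal single bond, since the ring would have to open before Hb could reach C1. For Ha-Hb the forecaster expected a clear lengthening from the value in free dihydrogen. With the ring bond thought to be largely broken and the new bonds thought to be only partly made, the forecaster judged that the transition state would be central.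

Now the calculation, beginning with geometry. Free dihydrogen starts with an Ha-Hb distance of 0.76 Å at the reactant end of the path, and the optimised saddle point has an Ha-Hb distance of 1.11 Å at the transition state. The forecast of 1.05 Å for Ha-Hb is 0.06 Å shorter than the calculated value and counts as a hit. The ring bond is next. It starts from a C1-C2 distance of 1.49 Å at the reactant end of the path and stands at a C1-C2 distance of 1.74 Å at the transition state. On this ring bond, the forecast of 2.05 Å for C1-C2 is 0.31 Å longer than the calculated value. The two new bonds to hydrogen show a C1-Hb distance of 1.59 Å and an N8-Ha distance of 1.22 Å.

The energy comes next, and a convention is needed: what follows is electronic energy at ωB97M-V/def2-TZVP on geometries from B3LYP-D3(BJ)/def2-SVP in the gas phase wherever nothing else is named, with each barrier counted from the separated molecules. At the level of the geometry, the climb can be split between the partners: the 26.4 kcal/mol of electronic energy to distort partner A, the 43.0 kcal/mol of electronic energy to distort partner B and the electronic interaction energy of -12.4 kcal/mol between them add up to the barrier of 57.0 kcal/mol in electronic energy above the separated molecules at B3LYP-D3(BJ)/def2-SVP in the gas phase. Between the two, the electronic distortion energy of partner B at B3LYP-D3(BJ)/def2-SVP in the gas phase, 43.0 kcal/mol, is larger than that of partner A, 26.4 kcal/mol. Another functional yields a 64.2 kcal/mol barrier in electronic energy above the separated molecules at M06-2X/def2-TZVP//B3LYP-D3(BJ)/def2-SVP in the gas phase. The reference value of this answer is a 63.9 kcal/mol barrier in electronic energy above the separated molecules at ωB97M-V/def2-TZVP//B3LYP-D3(BJ)/def2-SVP in the gas phase. Set against that number, the blind forecast of 52.0 kcal/mol for the barrier in electronic energy above the separated molecules at ωB97M-V/def2-TZVP//B3LYP-D3(BJ)/def2-SVP in the gas phase lies 11.9 kcal/mol under the calculated value.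

The remaining question is where the saddle point lies along the change of the bonds. For this, by bond order is meant the Wiberg bond order in the IAO basis, by charge the IAO charge, at B3LYP-D3(BJ)/def2-SVP. Among the bonds of dihydrogen and nitrogen, Ha-Hb has covered 65% of the way to its product bond order at the transition state, and N8-Ha has covered 62% of the way to its product bond order. On the carbon side, C1-C2 has covered 44% of the way to its product bond order, and C1-Hb has covered 42% of the way to its product bond order. Over the whole set, the four forming and breaking bonds have made 53% of their change in bond order on average, and the calculation assigns a synchronicity of 0.87 at the transition state. As for the position, the blind forecast that the transition state would be central holds: this is a central transition state.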